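`C[C:8]#[N+:1][O-:3].C/[N:7]=[CH:6]/CC(F)(F)F`

The question is what this step makes of its two molecules and what margin a further step of its class needs. Methyl groups sit on C8 and on N7, and C6 bears one hydrogen and a methylene group that carries the trifluoromethyl group, in the reaction as drawn: `C[C:8]#[N+:1][O-:3].C/[N:7]=[CH:6]/CC(F)(F)F>>C[C:8]1=[N:1][O:3][C@@H:6](CC(F)(F)F)[N:7]1C`. The step drawn here, read from left to right, is a 1,3-dipolar cycloaddition of a nitrile oxide to an imine.

The left side holds two molecules. `C[C:8]#[N+:1][O-:3]` is the nitrile oxide: C8 is triply bonded to N1, N1 carries the formal positive charge, and O3 on N1 carries the formal negative charge. `C/[N:7]=[CH:6]/CC(F)(F)F` is the imine, with a double bond between N7 and C6. The right side holds one uncharged molecule, `C[C:8]1=[N:1][O:3][C@@H:6](CC(F)(F)F)[N:7]1C`, whose ring has five atoms: C8, N1, O3, C6 and N7. Two bonds are new: C8-N7 joins the nitrile oxide carbon to the imine nitrogen, and O3-C6 joins the oxygen to the imine carbon. No bond breaks as drawn. C8-N1 stands as a double bond in the ring, and N7-C6 drops to a single bond. C6 is a stereocentre in the product as drawn.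

The geometries come from B3LYP-D3(BJ)/def2-SVP and stay the same at both levels; each reaction energy is taken between the separate, relaxed molecules of the two sides; the comparison is of electronic energies in the gas phase. This step's reaction energy is -42.5 kcal/mol at M06-2X/def2-TZVP and -45.5 kcal/mol at ωB97M-V/def2-TZVP, a shift of -3.0 kcal/mol. Over 74 counted steps of this class, the same change of level shifts the reaction energy by -2.8 kcal/mol in the median, by -3.5 kcal/mol to -1.8 kcal/mol in eight of ten; this step is among those counted and lies inside that span. As to a further step of the class, the estimate of the reaction energy at ωB97M-V/def2-TZVP is the value at M06-2X/def2-TZVP less 2.8 kcal/mol; the margin is 1.0 kcal/mol, as far as that span reaches from the median; it is the shift's spread that the margin measures: how near either level comes to the true value is another matter. Applied to this step, the rule turns -42.5 kcal/mol into -45.3 kcal/mol (less 2.8 kcal/mol), against -45.5 kcal/mol at ωB97M-V/def2-TZVP, a gap of 0.2 kcal/mol, inside the margin.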